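`CC/[C:6](C)=[S+:7]/[O-:2].CC(=O)[C:5]#[CH:3]`

On C6 of `CC/[C:6](C)=[S+:7]/[O-:2]` sit a methyl group and an ethyl group, and the same carbon carries a double bond to S7, to which O2 is attached. As drawn, S7 bears a formal positive charge and O2 a formal negative charge, while the ethyl group stands trans to O2 across the carbon-sulfur double bond and the methyl group stands cis to it. The partner, `[CH:3]#[C:5]C(C)=O`, is a methyl ketone whose carbonyl carbon is attached directly to a triple bond. C5, the inner carbon of that triple bond, carries the acetyl group, and C3, the outer carbon, carries a hydrogen atom.

The whole change, with the reacting atoms labelled, is `CC/[C:6](C)=[S+:7]/[O-:2].CC(=O)[C:5]#[CH:3]>>CC[C@@:6]1(C)[S:7][O:2][C:5](C(C)=O)=[CH:3]1`. Two bonds form in this step: C6-C3 joins the substituted carbon of the first molecule to the hydrogen-bearing alkyne carbon, and O2-C5 joins the oxygen to the acetyl-bearing alkyne carbon. C6-S7 drops to a single bond, and the triple bond C3-C5 becomes a double bond. Sulfur and oxygen remain attached to each other, and the drawn product has neither of the two formal charges.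

That product, `CC[C@:6]1(C)[CH:3]=[C:5](C(C)=O)[O:2][S:7]1`, is a neutral ring of five atoms, running from C6 through S7, O2, C5 and C3 back to C6. The methyl and ethyl groups both stay on C6, which is a saturated ring carbon and a stereocentre, with S7 and C3 as its ring neighbours. The acetyl group stays on C5, now a ring carbon between O2 and C3, with its carbonyl group outside the ring. The hydrogen atom stays on C3, the other alkene carbon of the ring.

For this reaction's class there is a card, counted over 43 reactions that we computed ourselves; as drawn, each is a 1,3-dipolar cycloaddition of a sulfine (a thiocarbonyl oxide) to an alkyne, and each has a path that joins its two ends; all of them are computed here along the path that bonds the substituted carbon of the alkyne to the oxygen end of the dipole, and vary in the group trans to the oxygen on the thiocarbonyl S-oxide's methyl-bearing carbon and in the group on the triple bond. Energies are electronic energies at ωB97M-V/def2-TZVP//B3LYP-D3(BJ)/def2-SVP in the gas phase; a barrier counts from the separated molecules. The card's barriers have a median of 21.2 kcal/mol; eight of ten lie between 18.5 kcal/mol and 23.8 kcal/mol. How far such an estimate carries, the members show: left out in turn and given the median of the others, they are missed by 1.7 kcal/mol on the mean; for 60% of them the estimate lies within two kcal/mol. Made without this reaction, the estimate is 21.3 kcal/mol. The barrier from the calculation itself is 20.0 kcal/mol. Against the card's middle eight tenths this barrier lies inside the span. The estimate is 1.3 kcal/mol too high; this miss is about as large as the card's mean error, 1.7 kcal/mol. At the saddle point, for C6-C3 eight of ten of the card's reactions have 2.06 Å to 2.26 Å, the card estimates 2.13 Å, and the calculation gives 2.07 Å; for O2-C5 eight of ten of the card's reactions have 2.08 Å to 2.44 Å, the card estimates 2.28 Å, and the calculation gives 2.37 Å. As judged by how far its bonds have changed, the saddle point is early.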